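`Brc1ccc(/[CH:8]=[CH:3]/[CH2:6][B:2]2OCCO2)cc1>>Brc1ccc([C@H:8]([CH:3]=[CH2:6])[B:2]2OCCO2)cc1`

`c1ccc(C/[CH:8]=[CH:3]/[CH2:6][B:2]2OCCO2)cc1>>c1ccc(C[C@@H:8]([CH:3]=[CH2:6])[B:2]2OCCO2)cc1`

One class holds both reactions shown: taken from left to right as drawn, either one is a 1,3-borotropic shift of an allylboron compound.

The single change between the two reactions is the group on C8: a 4-bromophenyl group in the 4-bromophenyl member, a benzyl group in the benzyl member. On the left-hand side of each reaction stands a chain of three carbons, C6, C3 and C8. There, B2, held in a ring through two oxygen atoms, is bonded to the methylene carbon C6, and C3 and C8 share a double bond. On the right-hand side, B2 is bonded to C8, and the double bond joins C3 to C6, a terminal methylene carbon. C8 is a stereocentre on that side, with one configuration drawn for each product. In both members B2-C8 forms and B2-C6 breaks, while C3-C8 drops to a single bond and C6-C3 rises to a double bond.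

The changed group stands on C8 on both sides of each reaction, on an atom whose bonds change. In the 4-bromophenyl member, C8 is bonded directly to a carbon of a benzene ring, with bromine at the para position of that ring. In the benzyl member, a methylene carbon stands between C8 and a phenyl ring that carries no bromine.

A difference of 1.0 kcal/mol or less is too close to call; above that, the lower reaction energy is the more negative or less positive one; the level B3LYP-D3(BJ)/def2-SVP and electronic energy are common to the four reaction energies; a reaction energy is, for both members, the difference between the reactant and the product, each at its lowest located minimum, left-hand side subtracted from right-hand side; the same structures, those optimised in the gas phase, are used in both media.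

Taken in the gas phase, the reaction energy is 6.1 kcal/mol in the 4-bromophenyl member's case and 1.6 kcal/mol in the benzyl member's: a difference of 4.5 kcal/mol, and the benzyl member lies lower.

The reaction energies in a conductor-like polarizable continuum model of acetonitrile are 6.4 kcal/mol (the 4-bromophenyl member) and 1.5 kcal/mol (the benzyl member); the benzyl member's reaction energy is the lower of the two, by 4.9 kcal/mol.

Run the benzyl member's reaction forwards and the 4-bromophenyl member's backwards, on paper: the energy of that exchange is the benzyl member's reaction energy less the 4-bromophenyl member's.

The step from the gas phase to the conductor-like model of acetonitrile changes the reaction energy of the 4-bromophenyl member by +0.3 kcal/mol and that of the benzyl member by -0.1 kcal/mol; the difference was -4.5 kcal/mol and becomes -4.9 kcal/mol: a change of 0.4 kcal/mol.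

In this class, where 88 pairs of 89 reactions are counted, a pair's difference changes by a median of 0.4 kcal/mol, against 0.3 kcal/mol for a reaction energy alone, both as sizes; in eight pairs out of ten the change is 0.7 kcal/mol or less; 69 pairs can be ranked in the gas phase, and in the conductor-like model of acetonitrile the ranking is unchanged in 68, reversed in none and lost, as too close, in 1; this pair is part of that count.

In the case of one more pair from this class, take the difference as it stands in the gas phase and use that value in the conductor-like model of acetonitrile: eight pairs out of ten stay within 0.7 kcal/mol; the ranking is kept in 68 of 69 ranked pairs; for a single reaction energy the median shift, 0.3 kcal/mol, is not above the 0.4 kcal/mol by which a difference changes; what is measured is the change of medium, not the error of the continuum model.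

This pair's own difference changes by 0.4 kcal/mol between the two settings, within the rule's 0.7 kcal/mol; the benzyl member stays the lower member, in the gas phase and in the conductor-like model of acetonitrile.

How often such an estimate holds was counted on some computed cases of the class; for further cases it may hold less often.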